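In `C[C:6]1=[C:2](F)[CH2:7][C:4](=O)[O:8][CH2:5]1>>C[C:6]([C:2](F)=[CH2:7])=[CH2:5].O=[C:4]=[O:8]` a fluorine atom sits on C2 and a methyl group on C6, the two carbons of the ring double bond. The reactant is a six-membered cyclic ester. C7 is a methylene group that joins C2 to the carbonyl carbon C4, and C5 is a methylene group that joins C6 to the ring oxygen O8. C4 bears the carbonyl oxygen and O8, while C7 and C5 bear only hydrogens beyond their ring bonds. The ring opens at two places: C7-C4 breaks and C5-O8 breaks. The two-carbon stretch C2 and C6 stays in the chain between the two methylene carbons, and the piece cut out is C4 with its two oxygens. That piece leaves as carbon dioxide, in which O8-C4 rises to a double bond. The other product is an open-chain diene, in which C7-C2 and C6-C5 each rise to a double bond and C2-C6 drops to a single bond.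

This reaction's class has a card (the numbers of one class's reactions, counted together), which rests on 45 reactions of our own computing; each is, as drawn, a retro-hetero-Diels-Alder loss of carbon dioxide from a 3,6-dihydro-2-pyranone to a diene; without exception they start from a 3,6-dihydro-2-pyranone with groups at positions 4 and 5, neither of them an aryl or hetaryl group; in all they have 9 to 12 non-hydrogen atoms. All energies here are electronic, at ωB97M-V/def2-TZVP//B3LYP-D3(BJ)/def2-SVP in the gas phase, and a barrier is measured from the minimum at the reactant end of the path. The card's median barrier is 45.3 kcal/mol, and eight of ten of its barriers lie between 36.4 kcal/mol and 50.5 kcal/mol. Tried on its own members, each left out in turn, the median of the others misses the calculated barrier by 3.3 kcal/mol on the mean; 58% of these estimates lie within two kcal/mol. Without this reaction in the count the card's median, its estimate, is 45.4 kcal/mol. This reaction's barrier from the calculation itself is 43.4 kcal/mol. That lies inside the span of the card's middle eight tenths. By 2.0 kcal/mol the estimate is too high: a miss smaller than the card's mean error, 3.3 kcal/mol. At the saddle point, eight of ten of the card's reactions show C7-C4 at 1.69 Å to 1.80 Å; estimate 1.75 Å, calculation 1.75 Å; eight of ten of the card's reactions show C5-O8 at 2.14 Å to 2.22 Å; estimate 2.18 Å, calculation 2.19 Å.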